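Look at the reactant first, `C/[N:4]=[C:1](/[O:6][c:5]1ccccc1)C(OC)OC`, and ask what sits on each reacting atom. C1 carries the dimethoxymethyl group, a double bond to N4 and a single bond to O6. N4 carries a methyl group. O6 carries the phenyl ring, attached through its ring carbon C5. Now turn to the product, `COC(OC)[C:1](=[O:6])[N:4](C)[c:5]1ccccc1`. There C1 still holds the dimethoxymethyl group, O6 is a carbonyl oxygen on C1, and N4 bears both the methyl group and the phenyl ring. So the phenyl ring has moved from oxygen to nitrogen within one molecule.

Which bonds have to change? C5-N4 forms and C5-O6 breaks. O6-C1 rises to a double bond and C1-N4 drops to a single bond.

What would you foresee from these drawings alone? The forecaster pictured the nitrogen lone pair attacking C5 from the side of the ring. The forecaster reasoned that this lone pair would be a modest nucleophile because it should be partly tied into conjugation, but that premise is mistaken: the lone pair on N4 lies in the plane of the imidate group, outside its π system. The forecaster argued that negative charge would build at the ortho and para positions of the ring, and it thought that a plain phenyl ring would stabilise that charge poorly. It expected the dimethoxymethyl group to help the leaving oxygen only slightly. The forecaster judged the height of the barrier from these features.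

And the sequence of events? The forecaster reasoned that C5-N4 would form ahead of the loss of C5-O6, since the ring could take up electron density first. It assumed that a plain phenyl ring would give no genuine intermediate, so the path should run in one stage. The forecaster judged that both bond changes would be substantially under way at the saddle point, and it concluded that the transition state would be central.

Now follow the molecule along the path. For the energies, barriers are counted from the minimum at the reactant end of the path; unless something else is named they are given in electronic energy, in the gas phase, at B3LYP-D3(BJ)/def2-SVP. For the bonds, bond orders are Wiberg bond orders in the IAO basis and charges are IAO charges. Keep your eye on the two bonds at C5, namely C5-N4 and C5-O6. Take a point near the start of the stretch in which the bonds change. 1% into the stretch of the path in which the bonds change, the electronic energy at B3LYP-D3(BJ)/def2-SVP in the gas phase stands at 18.3 kcal/mol above the minimum at the reactant end of the path; C5-N4 is 2.25 Å long (bond order 0.06), C5-O6 is 1.43 Å long (0.92).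

How high is the top of the path? The calculation finds a barrier in electronic energy above the minimum at the reactant end of the path at B3LYP-D3(BJ)/def2-SVP in the gas phase that comes to 40.5 kcal/mol. Beside it stands a barrier in electronic energy above the minimum at the reactant end of the path at ωB97M-V/def2-TZVP//B3LYP-D3(BJ)/def2-SVP in the gas phase that comes to 41.0 kcal/mol. The blind forecast of 40.0 kcal/mol for the barrier in electronic energy above the minimum at the reactant end of the path at B3LYP-D3(BJ)/def2-SVP in the gas phase lies 0.5 kcal/mol under the calculated value and counts as a hit.

Where along the path does that top lie? The transition state lies at 45% of the stretch of the path in which the bonds change. The blind forecast that the transition state would be central holds: judged by how far the bond changes have come, the transition state is central. What do you see at C5 at that point? 45% into the stretch of the path in which the bonds change, the electronic energy at B3LYP-D3(BJ)/def2-SVP in the gas phase stands at 40.5 kcal/mol above the minimum at the reactant end of the path; C5-N4 is 1.84 Å long (bond order 0.50), C5-O6 is 1.72 Å long (0.56).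

Do the two bonds change together or one after the other? Take each bond in turn. C5-N4 is half changed at 46% of the stretch of the path in which the bonds change, and C5-O6 is half changed at 50% of that stretch. For the sequence, the blind forecast that C5-N4 would change before C5-O6 along the path stays open: the calculation does not settle it.

Then go on to the product end of the stretch and look at the same two bonds once more. 98% into the stretch of the path in which the bonds change, the electronic energy at B3LYP-D3(BJ)/def2-SVP in the gas phase stands at 0.8 kcal/mol above the minimum at the reactant end of the path; C5-N4 is 1.49 Å long (bond order 0.94), C5-O6 is 2.25 Å long (0.04). What of the path as a whole? The blind forecast that the path would run in one stage holds: along the path the bonds change in one stage.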